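How far apart do the barriers of `[H]/N=[C:7](/N)[N:9](N)/[C:1](C)=[N:5]/C>>[H]/N=[C:7](/N)[N:5](C)/[C:1](C)=[N:9]/N` lie at two kinds of calculation, and what do I allow for on a next step of its class?

Let us start with the bonds: C7-N5 has to form and N9-C7 has to break. The steps of one class all share one pattern of changing bonds between the same elements; in this step a carbon-nitrogen bond forms, a carbon-nitrogen bond breaks, a carbon-nitrogen single bond becomes a double bond and a carbon-nitrogen double bond becomes a single bond; the members are steps that start from one molecule, taken from two public data sets and computed anew. In the steps of one class the same bonds change and the same ones share an atom; the members have at most 9 non-hydrogen atoms.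

Now take the reactant atom by atom, and keep the drawing in front of you. C7 is a carbon with three nitrogens on it: N9, the nitrogen of an amino group, and an imino nitrogen that carries one hydrogen and is joined to C7 by a double bond. N9 has three neighbours, namely C7, C1 and the nitrogen of a second amino group. C1 bears a methyl group and is tied to N5 by a double bond. N5 has two neighbours, C1 and the carbon of its own methyl group. At the saddle point the reacting atoms C7, N9, C1 and N5 form a ring of four atoms. N9-C1 rises to a double bond and C1-N5 drops to a single bond. In the product N5 bears C7, C1 and its methyl group, while N9 bears C1 and its amino group.

The geometries come from B3LYP-D3(BJ)/def2-SVP; the barriers, electronic energies in the gas phase, count from the minimum at the reactant end of the path. -2.1 kcal/mol: by so much this step's barrier moves from B3LYP-D3(BJ)/def2-SVP, 44.7 kcal/mol, to ωB97M-V/def2-TZVP, 42.6 kcal/mol. The 83 steps of its class computed alike show -0.6 kcal/mol in the median for that change, eight of ten between -2.2 kcal/mol and +4.5 kcal/mol: this step lies inside that span. The class's median move, -0.6 kcal/mol, is smaller than the allowance, so it is the allowance that counts; for a next step of this class computed alike, add the class's median to its barrier at B3LYP-D3(BJ)/def2-SVP and allow 5.1 kcal/mol either way for the barrier at ωB97M-V/def2-TZVP: of the steps counted, eight of ten or more bear that out. With nothing added this step's barriers at B3LYP-D3(BJ)/def2-SVP and at ωB97M-V/def2-TZVP lie 2.1 kcal/mol apart; the sum with the median, 44.1 kcal/mol, is 1.5 kcal/mol off, within the allowance. The 83 steps counted include this step.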